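`C[C:9](C)=[C:1]=O.c1csc([C:7]#[CH:2])c1>>C[C:9]1(C)[C:1](=O)[C:7](c2cccs2)=[CH:2]1`

`C[C:9](C)=[C:1]=O.c1coc([C:7]#[CH:2])c1>>C[C:9]1(C)[C:1](=O)[C:7](c2ccco2)=[CH:2]1`

Taken from left to right as drawn, the one reaction is a [2+2] cycloaddition of a ketene with an alkyne to a cyclobutenone and so is the other.

The single change between the two is one ring atom: the 2-thienyl member carries a 2-thienyl group, with sulfur in its five-membered ring, and the 2-furyl member carries a 2-furyl group, with oxygen in that place. On the left-hand side of each member stand two molecules. One is the ketene, with two methyl groups on C9, and C9 double-bonded to C1, which bears the carbonyl oxygen. The other is a terminal alkyne with a triple bond C7-C2, hydrogen on C2 and the varied ring on C7. On the right-hand side of each member stands one molecule, a cyclobutenone whose four-membered ring is made of C9, C1, C7 and C2. Two bonds form in both members: C9-C2 and C1-C7. No bond breaks. C9-C1 drops to a single bond, and C7-C2, triple on the left-hand side, is a double bond on the right-hand side. The varied group sits directly on C7 on both sides, an atom whose bonds change; on the right-hand side C7 is the ring carbon joined to C1. The sulfur or oxygen stands two bonds away from C7.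

The structures of reactants and products were optimised once, at B3LYP-D3(BJ)/def2-SVP, and their harmonic frequencies come from that level too; a difference of 1.0 kcal/mol or less is too close to call; above that, the lower reaction energy is the more negative or less positive one; either member's reaction energy is a difference between the separate, relaxed molecules of the two sides: right-hand side less left-hand side; the four reaction energies are computed at B3LYP-D3(BJ)/def2-SVP for the gas phase; the conditions behind a free energy are an ideal gas at 1 atm for each molecule, and 298.15 K; a product that is one molecule has less free motion than the two reactants had, and only the free energy counts that loss of entropy.

Taken in electronic energy, the reaction energy is -47.6 kcal/mol in the 2-thienyl member's case and -48.7 kcal/mol in the 2-furyl member's: the 2-furyl member is lower in reaction energy by 1.1 kcal/mol.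

The 2-thienyl member has a reaction energy of -30.8 kcal/mol in free energy, the 2-furyl member one of -31.9 kcal/mol; the 2-furyl member's reaction energy is the lower of the two, by 1.1 kcal/mol.

Subtracting the 2-thienyl member's reaction energy from the 2-furyl member's gives the energy of a formal exchange: the 2-furyl member's reaction forwards, the 2-thienyl member's backwards.

From electronic energy to free energy, +16.8 kcal/mol is the shift of the 2-thienyl member's reaction energy and +16.8 kcal/mol that of the 2-furyl member's: the difference stays at -1.1 kcal/mol, the same to the tenth.

From 55 reactions of this class 63 pairs were formed and counted: this change of the kind of energy shifts a reaction energy by 15.6 kcal/mol and the difference within a pair by 0.6 kcal/mol, median sizes; in eight pairs out of ten the difference changes by at most 1.5 kcal/mol; for the 57 pairs that can be ranked in electronic energy, the ranking in free energy is the same in 54, reversed in none and too close to call in 3; this pair is part of that count.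

Given a further pair from this class, no correction is applied: the difference in electronic energy is taken over in free energy, and eight times out of ten that misses by 1.5 kcal/mol or less; in 54 of the 57 ranked pairs the lower member stays the same; for a single reaction energy the median shift is 15.6 kcal/mol, two times the difference's 0.6 kcal/mol or more; whether the harmonic treatment is right in itself, these counts do not say.

The rule holds exactly here: the difference is the same to the tenth at both settings; the ranking is the same both times: the 2-furyl member lies lower in electronic energy and in free energy.

How often such an estimate holds was counted on some computed cases of the class; for further cases it may hold less often.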